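How high is the barrier for the step between this substrate and the pyridone, and what does its transition state look like?

Let us begin with what the forecaster had in front of it: the structures, the bonds that change, the level and the medium, and none of the numbers of the calculation. You can look at the same structures yourself:

`C(C)C[NH2+:2][C@](OCC(F)(F)F)([O-:4])C1=C(Cl)[C@@H](OC(CC)CC)[C@H](NC(=O)C)[C@H](C1)N.[c:8]1(=[O:9])cccc[nH:6]1>>C1C(=C([C@H]([C@H](NC(C)=O)[C@H]1N)OC(CC)CC)Cl)[C@@](OCC(F)(F)F)([OH:4])[NH:2]CCC.c1[n:6][c:8](ccc1)[OH:9]`

In kind, the step is a proton relay through 2-pyridone which converts a zwitterionic tetrahedral adduct into the neutral form.

Read the left side carefully. In the substrate, N2 bears H2 and a positive charge, and O4 bears a negative charge. N2 and O4 are bonded to one carbon, and that carbon also carries the trifluoroethoxy group. In the pyridone, H6 sits on N6, and O9 is double-bonded to C8. Two bonds form, O4-H6 and H2-O9, and two break, N2-H2 and N6-H6.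

Now follow the forecaster's thinking. The forecaster judged the charge-separated substrate to be very unstable. It reasoned that neutralising the charges should release far more energy than the pyridone would spend on tautomerising. It expected the main cost of the barrier to be the reorganisation of the two contacts between the molecules. The forecaster thought zero-point and thermal corrections should shrink the barrier further. The forecaster reasoned that O4 should be the most basic site and that N6-H6 should be fairly acidic. It expected H6 to lie largely on O4 in the transition state. It expected N6-H6 to be clearly stretched there. It guessed a figure for the barrier and a length for each of those two bonds.

Now we can turn to the calculation. The source of energies and coordinates is a neural network potential, OrbMol v2. Values are gas-phase free energy (1 atm, 298 K, low modes treated after Grimme), measured from the path's first minimum, unless said otherwise; in that minimum the molecules form a single complex.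

The step comes out with a reaction energy that comes to -1.9 kcal/mol from start to end of the path, with the products together as one complex. For the climb, the computation shows a 1.9 kcal/mol barrier. The blind forecast of 3.0 kcal/mol for the barrier ended up 1.1 kcal/mol too high. One starting conformer lies behind the barrier.

Next we have three pictures to compare: reactant, saddle point and product. Wiberg bond orders are those of GFN2-xTB. Around H2, the saddle point shows a bond order of 0.61 for N2-H2 at the transition state and a bond order of 0.27 for H2-O9. The pyridone part carries a bond order of 1.35 for O9-C8. For the lengths around this proton, the substrate has N2-H2 measuring 1.05 Å at the path's reactant end. The saddle point shows an N2-H2 separation of 1.15 Å at the saddle point and an H2-O9 distance of 1.38 Å at the transition state. The product has H2-O9 at 1.00 Å at the end of the path.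

Now take the other proton, H6. Its two bonds at the saddle point show a bond order of 0.36 for N6-H6 in the transition structure and a bond order of 0.51 for O4-H6. On the pyridone, the computation gives an N6-H6 length of 1.05 Å in the path's first minimum. The transition state has N6-H6 at 1.35 Å at the saddle. The guess of 1.42 Å for N6-H6 ended up 0.07 Å too long.

In the product, O4 carries the former H6 with O4-H6 of length 1.00 Å at the product end of the path. The computed saddle point has O4-H6 of length 1.15 Å in the transition state; the forecast of 1.12 Å for O4-H6 ended up 0.03 Å too short. The potential was built to copy ωB97M-V in def2-TZVPD. To agree with DFT on like steps, the energy of the saddle point was lowered by three tenths of a kcal/mol.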